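Which way round does `[S-][N+]#Cc1ccccc1` add to `C#CCOC(=O)OC`, and how high is the barrier each way?

Let us begin with what the drawings show, and leave energies aside for the moment. In `c1ccc([C:2]#[N+:5][S-:3])cc1` the chain of reacting atoms runs C2, N5, S3. C2 carries the phenyl group and is triply bonded to N5. S3 sits at the far end of the chain with a formal negative charge, and N5 has the formal positive charge. So one end of this molecule is a carbon with a phenyl group on it, and the other end is a sulfur with no substituent.

Now the partner, `COC(=O)OC[C:9]#[CH:1]`. Its triple bond joins C9 and C1. C1 is the terminal carbon and bears a hydrogen. C9 bears a methylene group, and that methylene links through oxygen to the methyl carbonate group.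

The two ends of the first molecule must bond to the two alkyne carbons, and there are two ways to pair them. One way is `c1ccc([C:2]#[N+:5][S-:3])cc1.COC(=O)OC[C:9]#[CH:1]>>COC(=O)OC[c:9]1[s:3][n:5][c:2](-c2ccccc2)[cH:1]1`. Here C2-C1 forms and S3-C9 forms. The substituted carbon is then bonded to sulfur, and the product is `COC(=O)OCc1cc(-c2ccccc2)ns1`. The other way is `c1ccc([C:2]#[N+:5][S-:3])cc1.COC(=O)OC[C:9]#[CH:1]>>COC(=O)OC[c:9]1[c:2](-c2ccccc2)[n:5][s:3][cH:1]1`. Here C2-C9 forms and S3-C1 forms. The substituted carbon is then bonded to the carbon that bears the phenyl group, and the product is `COC(=O)OC[c:9]1[cH:1][s:3][n:5][c:2]1-c1ccccc1`. We can call these the substituted carbon at sulfur path and the substituted carbon at carbon path. Each product holds a five-membered ring. On the path at carbon, C2 and C9 end up as neighbours in the ring. On the path at sulfur, C1 stands between them.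

What would one expect from the structures alone? The forecaster reasoned that S3 would be the soft end of the molecule and that C2 would be the more electrophilic end. The forecaster reasoned that C1 would have the larger coefficient in the alkyne's lowest empty orbital. The forecaster expected that the best orbital match would bond C2 to C1 and S3 to C9. The forecaster also reasoned that the phenyl group and the methylene would have to approach one another on the path at carbon. The forecaster judged that the alkyne's lack of a strongly polarizing group would limit the size of the gap. The forecaster expected that the substituted carbon at sulfur path would have the lower barrier.

For the energies, the level is ωB97M-V/def2-TZVP//B3LYP-D3(BJ)/def2-SVP in the gas phase, the energies are given in electronic energy and a barrier is counted from the separated molecules, unless something else is named. Now the two barriers. The blind forecast that the substituted carbon at sulfur path would have the lower barrier holds: the barrier in electronic energy above the separated molecules at ωB97M-V/def2-TZVP//B3LYP-D3(BJ)/def2-SVP in the gas phase on the substituted carbon at carbon path, 9.9 kcal/mol, is higher than that on the substituted carbon at sulfur path, 8.8 kcal/mol. The blind forecast of 1.5 kcal/mol for the gap by which the substituted carbon at sulfur path would lie below the other, both barriers taken in electronic energy above the separated molecules at ωB97M-V/def2-TZVP//B3LYP-D3(BJ)/def2-SVP in the gas phase, came out 0.4 kcal/mol too large, which counts as a hit. In the calculation, the barrier in electronic energy above the separated molecules at ωB97M-V/def2-TZVP//B3LYP-D3(BJ)/def2-SVP in the gas phase of the substituted carbon at sulfur path lies 1.1 kcal/mol below that of the substituted carbon at carbon path, and the substituted carbon at sulfur path is favoured over the substituted carbon at carbon path, of the paths computed.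

What do the two transition states look like? Here by bond order is meant the Wiberg bond order in the IAO basis, by charge the IAO charge, at B3LYP-D3(BJ)/def2-SVP. The transition state is early in both paths. The two paths are about the same in the mean share of their change in bond order that the two forming bonds have made, the charge on C2 and the synchronicity, all at the transition state. S3-C1 and C2-C9 are about equally far along at the transition state of the substituted carbon at carbon path.

Next come the charges on the atoms that are bonding. The path at sulfur has -0.25 e on C1 at the transition state of the substituted carbon at sulfur path and -0.02 e on C9. The other path has -0.20 e on C1 at the transition state of the substituted carbon at carbon path and -0.09 e on C9. At sulfur itself, the charge on S3 at the transition state of the substituted carbon at sulfur path, 0.02 e, is more negative than that at the transition state of the substituted carbon at carbon path, 0.05 e.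

And the two products? The reaction energy in electronic energy between the separate, relaxed molecules of the two sides at ωB97M-V/def2-TZVP//B3LYP-D3(BJ)/def2-SVP in the gas phase on the substituted carbon at carbon path, -89.5 kcal/mol, and that on the substituted carbon at sulfur path, -88.7 kcal/mol, are about the same. Each path also has a second barrier value, and the barrier in electronic energy above the separated molecules at B3LYP-D3(BJ)/def2-SVP in the gas phase on the substituted carbon at carbon path, 6.3 kcal/mol, is higher than that on the substituted carbon at sulfur path, 4.8 kcal/mol.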